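Begin at the reactant end of the path, where every bond still stands as drawn in this reaction: `CC(C)(C)[C:6]1=[C:8](C)[CH2:2][S@@:7](=O)[O:5][CH2:9]1>>CC(C)(C)[C:6]([C:8](C)=[CH2:2])=[CH2:9].O=[S:7]=[O:5]`. As drawn, from left to right, this step is a retro-hetero-Diels-Alder loss of sulfur dioxide from a sultine to a diene.

On the left stands one molecule, `C[C:8]1=[C:6](C(C)(C)C)[CH2:9][O:5][S@:7](=O)[CH2:2]1`, and I read it the way I read any starting material, atom by atom. Its ring has six members: C6, C8, C2, S7, O5 and C9. C6 carries the tert-butyl group and C8 the methyl group, and these two carbons share the ring's only carbon-carbon double bond. C2 is a methylene group between C8 and S7. C9 is a methylene group between C6 and O5. S7 also carries a second oxygen, outside the ring. On the right stand two molecules: the diene `C=C(C)C(=C)C(C)(C)C` and sulfur dioxide `O=S=O`.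

Setting the two sides against each other tells me what has to happen. Two ring bonds must break, C2-S7 and C9-O5. C2-C8 rises to a double bond. C6-C9 rises to a double bond. C8-C6 drops to a single bond. O5-S7 gains double-bond character. C2 and C9 become the methylene ends of the diene, and S7 leaves with O5 as sulfur dioxide.

What I want from the calculation is a path from this ring to those two molecules, with numbers I can hang on it. Unless something else is named, an energy here is an electronic energy at B3LYP-D3(BJ)/def2-SVP in the gas phase and a barrier is counted from the minimum at the reactant end of the path. This step's numbers are for its exo transition state, which lies above the endo one. Charges are IAO charges and bond orders are Wiberg bond orders in the IAO basis.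

Look at C2-S7 and C9-O5, the two bonds that have to break. In the calculation, the point at 2% of the stretch of the path in which the bonds change has an electronic energy at B3LYP-D3(BJ)/def2-SVP in the gas phase of 3.5 kcal/mol above the minimum at the reactant end of the path, with 2.01 Å for C2-S7 (bond order 0.74), 1.47 Å for C9-O5 (0.90).

Now for the top of the climb. Where does the transition state lie? The transition state is reached at 40% of the stretch of the path in which the bonds change. And what do C2-S7 and C9-O5 look like at that spot? The point at 40% of the stretch of the path in which the bonds change has an electronic energy at B3LYP-D3(BJ)/def2-SVP in the gas phase of 19.3 kcal/mol above the minimum at the reactant end of the path, with 2.28 Å for C2-S7 (bond order 0.42), 2.00 Å for C9-O5 (0.37).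

How high is the barrier? The computed path has a barrier that comes to 19.3 kcal/mol in electronic energy above the minimum at the reactant end of the path at B3LYP-D3(BJ)/def2-SVP in the gas phase. Beside it stands a barrier that comes to 24.6 kcal/mol in electronic energy above the minimum at the reactant end of the path at ωB97M-V/def2-TZVP//B3LYP-D3(BJ)/def2-SVP in the gas phase.

How far have the bond changes come at the transition state? Judged by how far the bond changes have come at the transition state, 55% on average (under 40% early, over 60% late), the transition state is central; the per cent of the stretch says where it lies on the way, which is another measure. The path has a single stage.

Past the transition state, the bonds to look at are again C2-S7 and C9-O5. On the computed path, the point at 97% of the stretch of the path in which the bonds change has an electronic energy at B3LYP-D3(BJ)/def2-SVP in the gas phase of 11.2 kcal/mol above the minimum at the reactant end of the path, with 2.75 Å for C2-S7 (bond order 0.11), 2.71 Å for C9-O5 (0.04). The point at 97% of that stretch is not the path's end: its energy stands 5.7 kcal/mol above the minimum at the product end of the path. The step as drawn carries a 5.5 kcal/mol reaction energy in electronic energy between the minima at the two ends of the path at B3LYP-D3(BJ)/def2-SVP in the gas phase.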